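`FC(F)[C:2]([O:8][CH2:7][CH:4]=[CH2:5])=[S:1]>>FC(F)[C:2](=[O:8])[S:1][CH2:5][CH:4]=[CH2:7]`

`CC(C)[C:2]([O:8][CH2:7][CH:4]=[CH2:5])=[S:1]>>CC(C)[C:2](=[O:8])[S:1][CH2:5][CH:4]=[CH2:7]`

One class holds both reactions shown: taken from left to right as drawn, either one is a [3,3] rearrangement of an O-allylic thiono compound to the S-allylic thiolo compound, drawn as one step.

Same in both reactions: six labelled atoms, S1, C2, O8, C7, C4 and C5. Left-hand side, difluoromethyl member and isopropyl member alike: C2 carries S1 by a double bond and O8 by a single bond, O8 carries the allyl chain at C7, and the double bond of that chain is C4-C5. Right-hand side: the allyl chain hangs on S1, now by its C5 end. Bookkeeping, told once for both: S1-C5 is the new bond, and O8-C7 is lost. C2-O8 rises to a double bond, and S1-C2 drops to a single bond. C7-C4 rises to a double bond, and C4-C5 drops to a single bond. The one changed group: difluoromethyl in the difluoromethyl member, isopropyl in the isopropyl member. On each side it is bonded directly to C2, an atom whose bonds change.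

The same structures, those optimised at B3LYP-D3(BJ)/def2-SVP, are used at both levels; only the level changes; the reaction energies stay electronic and in the gas phase; a difference of 1.0 kcal/mol or less is too close to call; above that, the lower reaction energy is the more negative or less positive one; both reaction energies are defined alike: the difference between the reactant and the product, each at its lowest located minimum, with the left-hand side subtracted.

Taken at B3LYP-D3(BJ)/def2-SVP, the reaction energy is -10.9 kcal/mol in the difluoromethyl member's case and -12.3 kcal/mol in the isopropyl member's; the difference comes to 1.4 kcal/mol, and the lower value belongs to the isopropyl member.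

At ωB97M-V/def2-TZVP the reaction energy of the difluoromethyl member is -11.9 kcal/mol and that of the isopropyl member -13.7 kcal/mol; the difference comes to 1.8 kcal/mol, and the lower value belongs to the isopropyl member.

The isopropyl member's reaction energy less the difluoromethyl member's equals the energy of an exchange on paper, in which the isopropyl member's reaction runs forwards and the difluoromethyl member's backwards.

The shifts from B3LYP-D3(BJ)/def2-SVP to ωB97M-V/def2-TZVP are -1.0 kcal/mol (the difluoromethyl member) and -1.4 kcal/mol (the isopropyl member); the difference reads -1.4 kcal/mol at B3LYP-D3(BJ)/def2-SVP and -1.8 kcal/mol at ωB97M-V/def2-TZVP and so changes by 0.4 kcal/mol.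

Within the class (143 counted pairs from 121 reactions), a reaction energy shifts by 1.5 kcal/mol in the median, a difference by 0.4 kcal/mol (sizes only); eight in ten differences change by 0.7 kcal/mol at most; a lower member can be named at B3LYP-D3(BJ)/def2-SVP in 64 pairs: at ωB97M-V/def2-TZVP the same member is lower in 50, the other in none, and the call is too close in 14; that count includes this pair.

If the pair is a new one of this class, no correction is applied: the difference at B3LYP-D3(BJ)/def2-SVP is taken over at ωB97M-V/def2-TZVP, and eight times out of ten that misses by 0.7 kcal/mol or less; in 50 of the 64 ranked pairs the lower member stays the same; one reaction energy alone shifts by 1.5 kcal/mol in the median, at least double the 0.4 kcal/mol of a difference; what is measured is the change of level, not the error of either level.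

For this pair the rule is off by 0.4 kcal/mol, a miss within the 0.7 kcal/mol that covers eight pairs in ten; the isopropyl member stays the lower member, at B3LYP-D3(BJ)/def2-SVP and at ωB97M-V/def2-TZVP.

How often such an estimate holds was counted on some computed cases of the class; for further cases it may hold less often.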